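I start from the bonds in `C[C@@]1(Cl)C[C@H:6]2[CH:8]=[CH:7][C@@H:2]1[C:9](=O)[O:3]2>>O=[C:9]=[O:3].C[C@@]1(Cl)C[CH:6]=[CH:8][CH:7]=[CH:2]1`: C2-C9 and C6-O3 have to break. I read the rest off the drawing. C9 and O3 form the bridge across C2 and C6 of a six-membered carbon ring, and C9 carries the carbonyl oxygen. C9 and O3 leave as carbon dioxide. O3-C9 rises to a double bond. C2-C7 rises to a double bond, C8-C6 rises to a double bond, and C7-C8 drops to a single bond. The ring stays behind with its methyl group and its chlorine. No new bond joins atoms that were apart. The step drawn here, read from left to right, is a retro-Diels-Alder loss of carbon dioxide from the bicyclic adduct of a 2-pyrone and an alkene.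

Now I fix the geometry. The saddle point and the minima on both sides were optimised at B3LYP-D3(BJ)/def2-SVP, and every other level here is a single point on those geometries. Three questions stay open for me. How high is this saddle point? How far does that number differ from one level to the next? What energy separates the two sides of the reaction?

I settle the terms before any energy: unless the sentence names something else, read every energy as electronic energy at B3LYP-D3(BJ)/def2-SVP in the gas phase and every barrier as measured from the reactant at its lowest located minimum.

I go through the other levels one by one and commit to each. In the calculation, set against B3LYP-D3(BJ)/def2-SVP, B3LYP/def2-SVP//B3LYP-D3(BJ)/def2-SVP moves the barrier, counted from the reactant at its lowest located minimum, by 0.4 kcal/mol: the two values count as about the same; both barriers are in electronic energy in the gas phase. Taking the next name on my list, I note that set against B3LYP-D3(BJ)/def2-SVP, M06-2X/6-311+G(d,p)//B3LYP-D3(BJ)/def2-SVP raises the barrier, counted from the reactant at its lowest located minimum, by 6.7 kcal/mol; both barriers are in electronic energy in the gas phase. Same name again, other basis set: set against B3LYP-D3(BJ)/def2-SVP, M06-2X/6-31G(d)//B3LYP-D3(BJ)/def2-SVP raises the barrier, counted from the reactant at its lowest located minimum, by 9.2 kcal/mol; both barriers are in electronic energy in the gas phase. For the last level on my list, set against B3LYP-D3(BJ)/def2-SVP, ωB97X-D/def2-TZVP//B3LYP-D3(BJ)/def2-SVP raises the barrier, counted from the reactant at its lowest located minimum, by 4.9 kcal/mol; both barriers are in electronic energy in the gas phase.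

With the shifts written down, I turn to the heights themselves. Computed, with the saddle point and the minima on both sides kept as optimised at B3LYP-D3(BJ)/def2-SVP, the barrier in electronic energy above the reactant at its lowest located minimum in the gas phase comes to 32.0 kcal/mol at B3LYP-D3(BJ)/def2-SVP, 32.4 kcal/mol at B3LYP/def2-SVP, 38.7 kcal/mol at M06-2X/6-311+G(d,p), 41.2 kcal/mol at M06-2X/6-31G(d) and 36.9 kcal/mol at ωB97X-D/def2-TZVP.

One question remains: the energy between the two sides. My starting entry is a -6.4 kcal/mol reaction energy in electronic energy between the separate, relaxed molecules of the two sides at B3LYP-D3(BJ)/def2-SVP in the gas phase. Beside it I write a -12.6 kcal/mol reaction energy in electronic energy between the separate, relaxed molecules of the two sides at B3LYP/def2-SVP//B3LYP-D3(BJ)/def2-SVP in the gas phase. I then note a -5.3 kcal/mol reaction energy in electronic energy between the separate, relaxed molecules of the two sides at M06-2X/6-311+G(d,p)//B3LYP-D3(BJ)/def2-SVP in the gas phase. The next entry is a 0.3 kcal/mol reaction energy in electronic energy between the separate, relaxed molecules of the two sides at M06-2X/6-31G(d)//B3LYP-D3(BJ)/def2-SVP in the gas phase. My list closes with a -8.9 kcal/mol reaction energy in electronic energy between the separate, relaxed molecules of the two sides at ωB97X-D/def2-TZVP//B3LYP-D3(BJ)/def2-SVP in the gas phase.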